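Which bonds have to be made and broken when these two molecules react, `C[C:5](=[O:7])[C:2](c1ccccn1)=[C:6]=[O:1].CO[C:8]#[CH:3]>>CO[c:8]1[o:7][c:5](C)[c:2](-c2ccccn2)[c:6](=[O:1])[cH:3]1`?

The step drawn here, read from left to right, is a [4+2] cycloaddition of an alpha-oxoketene with an alkyne to a 4H-pyran-4-one.

Two new bonds have to be made, O7-C8 and C6-C3, and no bond is broken outright in the drawing. Everything else is a change of bond order between atoms that stay joined. Take the two molecules one at a time. In `C[C:5](=[O:7])[C:2](=[C:6]=[O:1])c1ccccn1`, C2 carries a pyridine ring, joined through the ring carbon next to the nitrogen, and it is bonded to two further carbons. One of them is C6, the ketene carbon, with a double bond to C2 and a double bond to O1. The other is C5, the carbonyl carbon of an acetyl group, which bears a methyl group and a double bond to O7. The chain O7, C5, C2, C6 therefore offers four atoms with a reacting atom at each end. In `[CH:3]#[C:8]OC`, C8 and C3 are joined by a triple bond; C8 bears a methoxy group and C3 bears one hydrogen. These two carbons bridge the ends of the chain: O7 bonds to the carbon with the methoxy group, C8, and C6 bonds to the carbon with the hydrogen, C3. Along the chain, O7-C5 drops to a single bond, C5-C2 rises to a double bond, and C2-C6 drops to a single bond. C8-C3 goes from triple to double as drawn. C6-O1 is drawn double on both sides of the arrow. The product `CO[c:8]1[cH:3][c:6](=[O:1])[c:2](-c2ccccn2)[c:5](C)[o:7]1` has a new six-membered ring of five carbons and one oxygen: O7 is the ring oxygen between C5 and C8, and C6 is a ring carbon between C2 and C3 that carries O1.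

B3LYP-D3(BJ)/def2-SVP, gas phase, for energies, geometries and harmonic frequencies alike; in this class two molecules meet at the saddle point, and both barriers count from the separated molecules. Zero-point energy is what a molecule's vibrations keep at absolute zero; a barrier takes in its change from starting point to saddle point. A correction of +0.8 kcal/mol leads from 8.5 kcal/mol in electronic energy to 9.3 kcal/mol with zero-point energy. 239 reactions counted for the class: a median correction of +1.0 kcal/mol, four in five between +0.7 kcal/mol and +1.3 kcal/mol. A margin of 0.3 kcal/mol around the electronic barrier plus 1.0 kcal/mol took in at least four in five of these reactions: keep it for a further reaction. This reaction's own sum, 9.5 kcal/mol, misses the computed 9.3 kcal/mol by 0.2 kcal/mol: inside the margin.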